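`[CH:9]#[N+:1][CH2-:7].C[C:8]([N+](=O)[O-])=[CH2:4]`

What does a single ethyl group in place of a hydrogen at C9 do to the barrier and to the transition state of a ring-forming addition? In the hydrogen member `[CH:9]#[N+:1][CH2-:7]` meets `[CH2:4]=[C:8](C)[N+](=O)[O-]`; in the ethyl member `[CH2-:7][N+:1]#[C:9]CC` meets that same nitro compound. The molecule that varies has a triple bond from C9 to the positively charged N1, and N1 carries the methylene carbon C7 with its formal negative charge. The nitro compound offers a double bond between C8, which bears a methyl and a nitro group, and the methylene carbon C4. Two bonds form, C9-C8 and C7-C4, and C8-C4 drops to a single bond. The drawn products, `C[C@:8]1([N+](=O)[O-])[CH:9]=[N:1][CH2:7][CH2:4]1` and `CC[C:9]1=[N:1][CH2:7][CH2:4][C@@:8]1(C)[N+](=O)[O-]`, are five-membered rings that keep a carbon-nitrogen double bond. The two members share the reacting atoms and the list of bonds that change. The varied group stands directly on C9, an atom that takes on a new bond, while C7, the other reacting end of that molecule, lies across N1 from it.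

Three things are open. Does the barrier respond to the group, and in which direction? Does any change stay at C9-C8, the bond whose end carries the group, or does it reach C7-C4 as well? Do the two new bonds keep the same pace in both members?

The energies come from one convention: the level is ωB97M-V/def2-TZVP//B3LYP-D3(BJ)/def2-SVP in the gas phase and the energies are given in electronic energy, unless something else is named; a barrier is counted from the separated molecules. For the barrier itself, from the hydrogen member to the ethyl member the barrier in electronic energy above the separated molecules at ωB97M-V/def2-TZVP//B3LYP-D3(BJ)/def2-SVP in the gas phase goes down by 3.8 kcal/mol, from 2.2 kcal/mol to -1.6 kcal/mol.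

Each transition state now has two distances to read, and the substituted carbon comes up for inspection with the bond it is making. At that carbon, C9-C8 at the transition state of the hydrogen member, 2.48 Å, is shorter than that bond at the transition state of the ethyl member, 2.55 Å. At the pair of methylene carbons, C7-C4 at the transition state of the ethyl member, 2.49 Å, is longer than that bond at the transition state of the hydrogen member, 2.38 Å. Inside each member the two distances can also be set against each other: C7-C4 at the transition state of the hydrogen member, 2.38 Å, is shorter than C9-C8, 2.48 Å, and C9-C8 at the transition state of the ethyl member, 2.55 Å, is longer than C7-C4, 2.49 Å.

Bond orders give a second view of the two new bonds. Bond orders are Wiberg bond orders in the IAO basis, at B3LYP-D3(BJ)/def2-SVP. For the progress of these bonds, the mean share of their change in bond order that the two forming bonds have made at the transition state of the hydrogen member, 23%, and that at the transition state of the ethyl member, 18%, are about the same. On the position along the path, the transition state is early in both members. How evenly the two bonds change is a separate question, and here the synchronicity at the transition state of the hydrogen member, 0.82, is larger than that at the transition state of the ethyl member, 0.69.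

The step ends in the two rings, and for these the reaction energy in electronic energy between the separate, relaxed molecules of the two sides at ωB97M-V/def2-TZVP//B3LYP-D3(BJ)/def2-SVP in the gas phase for the ethyl member, -78.9 kcal/mol, is lower than that for the hydrogen member, -75.9 kcal/mol. For comparison, the barrier in electronic energy above the separated molecules at B3LYP-D3(BJ)/def2-SVP in the gas phase for the hydrogen member, -0.7 kcal/mol, is higher than that for the ethyl member, -5.6 kcal/mol.

And the C9-C8 distance at the transition state, does it go along with the barrier?

In this pair the lower barrier in electronic energy above the separated molecules at ωB97M-V/def2-TZVP//B3LYP-D3(BJ)/def2-SVP in the gas phase goes with the longer C9-C8 distance at the transition state.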